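Read from the drawn structures, `C[C@@:5]12[N:2]=[N:9][C@@H:4]([N:10]=[N:8]1)[C:7](CO)=[C:3]2C>>C[c:5]1[n:2][n:9][cH:4][c:7](CO)[c:3]1C.[N:10]#[N:8]` has a methyl group at the bridgehead C5 and a hydrogen atom at the bridgehead C4 of its reactant, while the neighbouring carbon C3 bears a second methyl group and the neighbouring carbon C7 a hydroxymethyl group. As drawn, from left to right, this step is a retro-Diels-Alder loss of dinitrogen from the bicyclic adduct of an azine and an alkyne. The left side is a single molecule in which three two-atom bridges span C5 and C4: N2 and N9, N8 and N10, C3 and C7, each pair joined by a double bond. The right side holds two molecules. One is a six-membered ring of C5, N2, N9, C4, C7 and C3, with its two nitrogen atoms adjacent; the other is dinitrogen, made of N8 and N10. C5-N8 breaks and N10-C4 breaks, and the drawing shows no bond between atoms that were unconnected on the left. N8-N10, a double bond in the reactant, rises to the triple bond of dinitrogen. C5 and C4 are four-coordinate on the left and three-coordinate in the new ring. C5-N2, C5-C3, C4-N9 and C4-C7, drawn single in the reactant, gain double-bond character as ring bonds of the product. N9-N2 and C3-C7, drawn double in the reactant, lose double-bond character in that ring.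
Energies, geometries and harmonic frequencies alike come from B3LYP-D3(BJ)/def2-SVP, gas phase; throughout this class one molecule becomes two; both reaction energies are differences between the separate, relaxed molecules of the two sides, product side less reactant side. This step's reaction energy is -58.2 kcal/mol in electronic energy and -60.7 kcal/mol with zero-point energy: a correction of -2.5 kcal/mol. Every vibration keeps some energy even at absolute zero, its zero-point energy, and the correction is the change of that energy; one molecule ends as two, so some vibrations have turned into free motion, and the product side holds less zero-point energy. Class aside, over 8,900 computed steps in which one molecule becomes two, none larger than 27 non-hydrogen atoms, the corrections centre on a median of -3.7 kcal/mol, with four in five between -5.0 kcal/mol and -2.4 kcal/mol; a step of an unknown class can go by the rule by the count of molecules: take 3.7 kcal/mol off its electronic reaction energy, with a margin of 1.3 kcal/mol. Narrowed to this class (54 counted steps) the median correction is -2.4 kcal/mol and four in five fall between -2.5 kcal/mol and -2.2 kcal/mol; the step told here stands at the lower end of that range. On a further step of the class the estimate of the reaction energy with zero-point energy is its electronic reaction energy less 2.4 kcal/mol, with a margin of 0.2 kcal/mol, and at least four in five of the counted corrections lie that near the median; neither margin says how accurate a reaction energy is at this level: each measures the spread of the correction. This step by the count of molecules: -61.9 kcal/mol, against -60.7 kcal/mol from the calculation, a gap of 1.2 kcal/mol, inside the count's margin of 1.3 kcal/mol. With the class's median instead, -58.2 kcal/mol less 2.4 kcal/mol makes -60.6 kcal/mol, 0.1 kcal/mol away from the computed -60.7 kcal/mol, inside the class's margin of 0.2 kcal/mol; on this step the class's rule is the closer of the two.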